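How far can I get, from the drawn structures, when this alkyne meets this azide?

Begin with the drawing, and read it slowly: `c1c(-n2c(=S)n(-c3ccccc3)nn2)c([C:1]#[CH:6])ccc1.c1(C[N:2]=[N+:8]=[N-:9])ccc(cc1)F>>n1(-c2ccccc2)c(n(-c2ccccc2-[c:1]2[cH:6][n:2](Cc3ccc(F)cc3)[n:8][n:9]2)nn1)=S`. On the left, the substrate has a triple bond between C6 and C1. C1 is joined to a benzene ring, and C6 is the terminal carbon with its hydrogen. The ring position next to the alkyne carries a second ring of one carbon and four nitrogens, whose carbon bears a double-bonded sulfur and whose neighbouring nitrogen bears a phenyl group. In the fluorobenzyl azide, N2 is joined to the benzylic carbon, N8 stands in the middle of the azide, and N9 is its terminal atom. On the right, C6-N2 and C1-N9 are new bonds, and the atoms C1, C6, N2, N8 and N9 make up one ring. This is a cycloaddition of an azide to a terminal alkyne that gives the 1,4-triazole.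

The forecaster was shown the structures, the bonds that change, the method and the questions, but no number. The forecaster reasoned that the barrier would come chiefly from distorting the two partners. The azide should bend strongly at its central nitrogen, and the alkyne should lose its linearity. The forecaster judged that neither partner was strongly activated. It thought the benzyl group would act like a simple alkyl group and the fluorine would be too remote to matter. The forecaster expected some conjugative help from the aryl group on the alkyne, and it thought the twisting ortho heterocycle would limit that help. The forecaster concluded that the barrier should sit close to those of simple azide and alkyne pairs. The forecaster expected C6-N2, the bond to the terminal carbon, to be the shorter forming bond at the transition state. The forecaster reasoned that C1-N9 would be longer, since it would be forming at the substituted carbon.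

Now turn to the calculation. Gas-phase electronic energy is meant, measured from the two partners' complex. Behind the geometries and energies stands a neural network potential named OrbMol v2. The potential approximates ωB97M-V with def2-TZVPD. A small network trained on similar steps at the potential's target DFT level corrected both geometries and energies. For this step the computation returns a 23.8 kcal/mol barrier. The blind forecast of 22.5 kcal/mol for the barrier lay 1.3 kcal/mol too low. The whole step carries an energy change of -67.8 kcal/mol, from the first minimum to the last. The barrier is counted from one conformer and arrangement of the partners, and a lower one is not ruled out.

What does the transition state look like? The charges and the Wiberg bond orders were taken from GFN2-xTB. The two forming bonds show a C6-N2 bond order of 0.27 in the transition structure and a C1-N9 bond order of 0.24. The bonds inherited from the reactants show a C6-C1 bond order of 2.53 and an N8-N9 bond order of 2.09.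

Now the distances. The computed structure has C6-N2 of length 2.10 Å in the transition state. The forecast of 2.10 Å for C6-N2 was right to the printed digit. The other forming bond comes with C1-N9 measuring 2.20 Å at the saddle. The forecast of 2.24 Å for C1-N9 ended up 0.04 Å too long.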